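`[CH2:4]=[N+:7]=[N-:8].COC(=O)c1ccc([C:2]#[CH:6])cc1>>COC(=O)c1ccc([C:2]2=[CH:6][CH2:4][N:7]=[N:8]2)cc1`

`[CH2:4]=[N+:7]=[N-:8].Fc1c(F)c(F)c([C:2]#[CH:6])c(F)c1F>>Fc1c(F)c(F)c([C:2]2=[CH:6][CH2:4][N:7]=[N:8]2)c(F)c1F`

Taken from left to right as drawn, each of the two reactions is a 1,3-dipolar cycloaddition of a diazo compound to an alkyne.

Both the 4-(methoxycarbonyl)phenyl member and the pentafluorophenyl member put the same diazo compound on the left-hand side: a methylene carbon, C4, double-bonded to N7, which is double-bonded to the end nitrogen N8, with a formal plus charge on N7 and a formal minus charge on N8. Its partner on that side is in each case an aryl alkyne with the triple bond C6-C2: C6 carries a hydrogen, and C2 carries the aryl ring. On the right-hand side stands one molecule, with a ring of five atoms drawn through C2, C6, C4, N7 and N8. The new bonds in both members are C4-C6 and N8-C2. C4-N7 drops to a single bond. The triple bond C6-C2 is drawn as a double bond on the right-hand side. The formal charges on N7 and N8 are gone. The one thing changed is the aryl ring. On each side it sits directly on C2, an atom whose bonds change. In the 4-(methoxycarbonyl)phenyl member, that ring holds an ester group on the carbon opposite the one bonded to C2, away from the atoms whose bonds change. In the pentafluorophenyl member, the other five ring carbons each carry a fluorine, and two of these carbons stand next to the ring carbon bonded to C2.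

The reaction energies compared come from the single level B3LYP-D3(BJ)/def2-SVP, for the gas phase; right-hand side less left-hand side, taken between the separate, relaxed molecules of the two sides: that is either member's reaction energy; reaction energies are ranked with their signs, the more negative being the lower, and not ranked at 1.0 kcal/mol or less apart; the same structures, optimised at B3LYP-D3(BJ)/def2-SVP, are used for both kinds of energy, and the harmonic frequencies come from that level; in the free energies the temperature is 298.15 K and each molecule is an ideal gas at 1 atm; where two molecules become one, the free motion of two is traded for vibration in one, and the entropy so lost puts the reaction energy in free energy above the electronic one.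

In electronic energy the 4-(methoxycarbonyl)phenyl member shows a reaction energy of -56.2 kcal/mol, the pentafluorophenyl member one of -54.3 kcal/mol; the difference comes to 1.9 kcal/mol, and the lower value belongs to the 4-(methoxycarbonyl)phenyl member.

The 4-(methoxycarbonyl)phenyl member has a reaction energy of -38.7 kcal/mol in free energy, the pentafluorophenyl member one of -37.3 kcal/mol; the two differ by 1.4 kcal/mol, with the 4-(methoxycarbonyl)phenyl member the lower.

The pentafluorophenyl member's reaction energy less the 4-(methoxycarbonyl)phenyl member's equals the energy of an exchange on paper, in which the pentafluorophenyl member's reaction runs forwards and the 4-(methoxycarbonyl)phenyl member's backwards.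

On going from electronic energy to free energy the reaction energy of the 4-(methoxycarbonyl)phenyl member shifts by +17.5 kcal/mol, the one of the pentafluorophenyl member by +17.0 kcal/mol; that takes the difference from +1.9 kcal/mol to +1.4 kcal/mol: a change of 0.5 kcal/mol.

Within the class (566 counted pairs from 491 reactions), the median sizes are 17.7 kcal/mol for the shift of a reaction energy and 0.6 kcal/mol for the change of a difference; in eight pairs out of ten the change stays at 1.3 kcal/mol or less; for the 448 pairs that can be ranked in electronic energy, the ranking in free energy is the same in 392, reversed in none and too close to call in 56; the pairs counted for the class include this pair.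

Given a further pair from this class, no correction is applied: the difference in electronic energy is taken over in free energy, and eight times out of ten that misses by 1.3 kcal/mol or less; of the 448 ranked pairs the ranking survives in 392; single reaction energies are shifted at least twice as much, 17.7 kcal/mol against 0.6 kcal/mol in the median; whether the harmonic treatment is right in itself, these counts do not say.

This pair's own difference changes by 0.5 kcal/mol between the two settings, within the rule's 1.3 kcal/mol; and the 4-(methoxycarbonyl)phenyl member keeps the lower reaction energy from electronic energy to free energy.

How often such an estimate holds was counted on some computed cases of the class; for further cases it may hold less often.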